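A: The problem: `C1=NC[CH2:9][O:7]1>>C1=NC[C-:9]=[O+:7]1.[H][H]` takes both hydrogens off one ring carbon and joins them as dihydrogen. How high is the barrier above the reactant, and how long are H9a-H9b, C9-H9a and C9-H9b at the transition state? The convention in which the answer is wanted comes next. The data set of Grambow, Pattanaik and Green gives the saddle point and the energies at B97-D3/def2-mSVP: electronic energies in the gas phase, each side as the set optimised it, the molecules of a side together as one complex. Ours, at B3LYP-D3(BJ)/def2-SVP on the set's geometries, are the bond orders (Wiberg, IAO basis), the IAO charges and any energy named at that level. The set checked that the motion of the imaginary mode fits the bonds that change, and it reports no path followed down from the saddle point.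

B: Read the structures for me.

A: The reactant `C1=NC[CH2:9][O:7]1` is a ring of five atoms. C9 is a methylene carbon bonded to O7, and it carries H9a and H9b. In the product drawing C9 has no hydrogen and bears a formal negative charge, O7 a formal positive one, and C9-O7 rises to a double bond. C9-H9a breaks, C9-H9b breaks, and H9a-H9b forms.

B: What kind of transition state is that?

A: The reacting atoms C9, H9a and H9b form a ring of three atoms.

B: Both hydrogens sit on the same carbon. Are the two carbon-hydrogen bonds stretched alike at the saddle point?

A: The reactant has C9-H9a at 1.10 Å in the reactant and C9-H9b at 1.10 Å. The optimised saddle point shows 1.00 Å for H9a-H9b and 1.84 Å for C9-H9a and 1.22 Å for C9-H9b at the transition state.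

B: Do the bond orders tell the two apart as well?

A: Yes: the bond order of C9-H9a at the transition state, 0.53, is smaller than that of C9-H9b, 0.62.

B: And where does the saddle point stand between the two sides?

A: On the changing bonds: on average the three forming and breaking bonds stand at 38% of their change in bond order at the transition state, and the transition state is early.

B: How high is the climb, then?

A: The calculation gives a barrier above the reactant that comes to 86.6 kcal/mol.

B: What does the product side cost?

A: Computed for the step is a 72.0 kcal/mol reaction energy.

B: And the way back?

A: The back reaction has a reverse barrier of 14.6 kcal/mol above the products' complex.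

The answer: a barrier of 86.6 kcal/mol above the reactant at B97-D3/def2-mSVP; H9a-H9b at 1.00 Å and C9-H9a at 1.84 Å and C9-H9b at 1.22 Å at the transition state.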